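A: Begin with the first side as drawn. `N[O:1][C:3](=O)[CH:5]=[C:8]=[O:9]` is an open chain. An amino group sits on oxygen O1, O1 is bonded to the carbonyl carbon C3, C3 is bonded to C5, and C5 bears one hydrogen. C5 is doubly bonded to C8, and C8 is doubly bonded to O9. C8 has these two double bonds and no other neighbour. The partner is methane, `[CH4:7]`; its carbon is C7, and one of its hydrogens is named H7. Which of several like atoms carries a label into the next step is our convention, no finding; otherwise an atom keeps its label throughout. From the first structure to the last, by the labels: C5-H7, C7-C8, C8-O1 and C3-O9 are there at the end and were not at the start; C7-H7 and C3-O1 were there at the start and are not at the end.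

B: Two computed steps lie between those ends. Which bonds change in each? What molecule stands at the joint? How high are the two saddle points?

A: Take the first step by itself. In step 1 C5-H7 and C7-C8 form and C7-H7 breaks. Methane is added across the carbon-carbon double bond. In the product the former H7 is on C5 and C7 is on C8.

B: What molecule does that give?

A: `[CH3:7][C:8](=[O:9])[CH2:5][C:3](=O)[O:1]N`. C5 is now a methylene carbon between two carbonyl groups. C8 is a ketone carbon that bears the methyl carbon C7 and is doubly bonded to O9. C5-C8 drops to a single bond. The group at C3, with O1 and the amino group, has no part in this step's bond changes.

B: Which atoms make up the reacting ring, and how far has each bond come at the saddle point?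

A: C5, H7, C7 and C8 form a ring of four atoms there. Bond orders are Wiberg bond orders in the IAO basis and charges are IAO charges, at B3LYP-D3(BJ)/def2-SVP on the data set's geometries. The computed structure has C5-H7 with a bond order of 0.25 at the saddle point of step 1, C7-C8 with a bond order of 0.62 and C7-H7 with a bond order of 0.28. Beside them stands C5-C8 with a bond order of 1.24. The distances come out as 1.59 Å for C5-H7 and 1.77 Å for C7-C8 and 1.45 Å for C7-H7.

B: And how high is it?

A: A word on the conventions comes before any energy. A barrier counts from the side before its step, each molecule optimised on its own, and stands, like every energy here, at B3LYP-D3/TZVP in the gas phase; all are electronic energies, without zero-point or thermal corrections. Bond orders and charges are ours, at B3LYP-D3(BJ)/def2-SVP on the RGD1 data set's geometries; the energies, at B3LYP-D3/TZVP, are the set's own; it tied each saddle point to its reaction by a trained classifier and reports no path followed from any of them at a DFT level. The calculation finds a barrier of 66.6 kcal/mol for step 1. With it comes a reaction energy of -17.4 kcal/mol for step 1. For the back reaction there is a reverse barrier of 84.0 kcal/mol for step 1.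

B: On to the second step. Where do the labels stand in its reactant?

A: Here it is with labels: `N[O:1][C:3](=O)[CH2:5][C:8](=[O:9])[CH3:7]`. O1 is bonded to C3. The ketone oxygen O9 is on C8. C5 lies between C3 and C8. In step 2 C8-O1 and C3-O9 form and C3-O1 breaks. The two oxygens each form a bond to the other's carbon. In the reactant O1 is on C3 and O9 is on C8 alone; in the product O1 is on C8, and O9 bridges C8 and C3.

B: A bridge closes a ring. Which one?

A: The product is `[CH3:7][C@@:8]1([O:1]N)[CH2:5][C:3](=O)[O:9]1`. Its ring has four members: the two carbons that were carbonyl carbons in the open chain, the methylene carbon, and one oxygen. By label these are C8, O9, C3 and C5. C3 keeps its carbonyl oxygen outside the ring. C8-O9 drops to a single bond. C8 now has four different neighbours, namely C7, O1, O9 and C5, and it is drawn as a stereocentre.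

B: And the picture at this saddle point?

A: C8, O1, C3 and O9 form a ring of four atoms. In the optimised structure one finds C8-O1 with a bond order of 0.61 at the saddle point of step 2, C3-O9 with a bond order of 0.28 and C3-O1 with a bond order of 0.33. The ketone bond appears as C8-O9 with a bond order of 1.28. The lengths are 1.65 Å for C8-O1 and 2.10 Å for C3-O9 and 1.98 Å for C3-O1.

B: Its energies, then.

A: Computed here is a barrier of 62.0 kcal/mol for step 2. The two sides give a reaction energy of 16.2 kcal/mol for step 2. The way back has a reverse barrier of 45.8 kcal/mol for step 2.

B: Now the chain as a whole.

A: A caution comes ahead of the summed numbers. We have joined these steps, which the data set holds as separate entries: one entry's product is the next entry's reactant, and its energies in the two entries agree within 0.05 kcal/mol. The numbers do not say that a molecule would take this road. Laid end to end, the saddle point of step 1, 66.6 kcal/mol above the starting molecules, is the highest point of this chain.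

B: And the second saddle point on that scale?

A: The saddle point of step 2 lies 44.6 kcal/mol above the starting molecules: the product of step 1 lies 17.4 kcal/mol below the starting molecules, and step 2's barrier of 62.0 kcal/mol comes on top of that.

B: Next, the closing side.

A: This chain ends 1.2 kcal/mol below the starting molecules.

B: That leaves the two steps set against each other.

A: Judged by electronic energy, step 1 is the slowest step of this chain: its barrier, 66.6 kcal/mol, is the largest, and it is also the largest rise to any later saddle point.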